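The step as drawn is `Cl/C=[C:9](\[NH+:4]1CCC1)[O-:2].[OH2:5]>>Cl/C=[C:9](\[N:4]1CCC1)[OH:2].[OH2:5]`. Start at C9. It carries O2, N4 and a double bond to the carbon that bears the chlorine. O2 has a negative charge and no hydrogen. N4 has a positive charge, holds H4, and sits in a four-membered ring of one nitrogen and three carbons. The second molecule is plain water, with O5 holding H5. The two charges therefore stand on neighbouring atoms of C9, and the proton on N4 has to reach the other side by way of the water.

As drawn, from left to right, this step is a proton transfer step of an addition of a nitrogen nucleophile to a heterocumulene (the proton moves in the zwitterion over one relay molecule).

Reading the two sides against each other, H4-N4 breaks and H4-O5 forms, while O5-H5 breaks and O2-H5 forms. That makes two bonds formed and two broken. The product has a neutral N4 and a hydroxyl group on C9, and the water that leaves holds H4 where the water that came in held H5.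

Anyone planning around this step wants to settle a few things. How high is the saddle point? Counted from where: from the two molecules apart, or from the two already sitting together as a complex? And how far does that height move when the same structures are reread with another method or another medium?

One word on the energies: what follows is electronic energy at ωB97M-V/def2-TZVP on geometries from B3LYP-D3(BJ)/ma-def2-SVP (with p functions on hydrogen) in a conductor-like polarizable continuum model of water, with each barrier counted from the separated molecules, wherever nothing else is named; the geometries were optimised in that medium too. The calculation puts the relay at a 7.3 kcal/mol barrier in electronic energy above the separated molecules at ωB97M-V/def2-TZVP//B3LYP-D3(BJ)/ma-def2-SVP (with p functions on hydrogen) in a conductor-like polarizable continuum model of water. The complex is a starting point of its own, and from there the same saddle point stands at a 10.2 kcal/mol barrier in electronic energy above the complex of the two partners at ωB97M-V/def2-TZVP//B3LYP-D3(BJ)/ma-def2-SVP (with p functions on hydrogen) in a conductor-like polarizable continuum model of water.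

The level of the geometries has its own gap between the two zeros. Counted from the complex of the two partners the barrier in electronic energy at B3LYP-D3(BJ)/ma-def2-SVP (with p functions on hydrogen) in a conductor-like polarizable continuum model of water is 3.7 kcal/mol higher than counted from the separated molecules. Keep basis-set superposition in mind: with a double-zeta basis, partners that sit close use each other's basis functions, so the complex and the saddle point both come out a few kcal/mol too low relative to the separated molecules.

Now for the method, with the structures left untouched. With the saddle point and the minima on both sides kept as optimised at B3LYP-D3(BJ)/ma-def2-SVP (with p functions on hydrogen), the barrier in electronic energy above the separated molecules in a conductor-like polarizable continuum model of water comes to 5.5 kcal/mol at B3LYP-D3(BJ)/ma-def2-SVP (with p functions on hydrogen), 6.6 kcal/mol at B3LYP-D3(BJ)/def2-TZVP, 5.3 kcal/mol at PBE0-D3(BJ)/def2-TZVP and 7.3 kcal/mol at ωB97M-V/def2-TZVP.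

Then the surrounding medium, one at a time. Going from the gas phase to a conductor-like polarizable continuum model of dichloromethane at B3LYP-D3(BJ)/ma-def2-SVP (with p functions on hydrogen), both on the geometries optimised in a conductor-like polarizable continuum model of water, in electronic energy, raises the barrier, counted from the separated molecules, by 10.5 kcal/mol. Next, going from the gas phase to a conductor-like polarizable continuum model of acetonitrile at B3LYP-D3(BJ)/ma-def2-SVP (with p functions on hydrogen), both on the geometries optimised in a conductor-like polarizable continuum model of water, in electronic energy, raises the barrier, counted from the separated molecules, by 11.7 kcal/mol. And for the medium of the geometries, going from the gas phase to a conductor-like polarizable continuum model of water at B3LYP-D3(BJ)/ma-def2-SVP (with p functions on hydrogen), both on the geometries optimised in a conductor-like polarizable continuum model of water, in electronic energy, raises the barrier, counted from the separated molecules, by 11.9 kcal/mol.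

Where does the step lead? The path has a 0.3 kcal/mol reaction energy in electronic energy between the minima at the two ends of the path at B3LYP-D3(BJ)/ma-def2-SVP (with p functions on hydrogen) in a conductor-like polarizable continuum model of water. It also has a -1.2 kcal/mol reaction energy in electronic energy between the minima at the two ends of the path at ωB97M-V/def2-TZVP//B3LYP-D3(BJ)/ma-def2-SVP (with p functions on hydrogen) in a conductor-like polarizable continuum model of water.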